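Which groups sit on the reacting atoms? You can read them off the drawing: `CCOc1ccccc1[C:4]1=[CH:10][C:3](=[O:5])[C:2](=[O:7])[O:6]1>>CCOc1ccccc1[C:4]([CH:10]=[C:3]=[O:5])=[O:6].[C-:2]#[O+:7]`. The step drawn here, read from left to right, is a loss of carbon monoxide from a furan-2,3-dione to an alpha-oxoketene.

Start at C4. It carries a benzene ring with an ethoxy group on the ring carbon next to the point of attachment, and a double bond joins it to C10, which bears one hydrogen. C10 is the one carbon of the five-membered ring with a hydrogen on it. Go on round that ring. C3 carries O5 as a ketone oxygen, C2 carries O7 as a carbonyl oxygen, and C2 and C3 are bonded directly to each other, so two carbonyl groups stand side by side. O6 closes the ring between C2 and C4. C2 is therefore the carbonyl carbon of a cyclic ester, and O6 is also attached to the alkene carbon C4.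

What has to change? Two bonds break, both at C2: O6-C2 and C2-C3. The ring opens, and C2 leaves with O7 as carbon monoxide, `[C-:2]#[O+:7]`, in which C2-O7 rises to a triple bond. The other product is the open chain `CCOc1ccccc1[C:4](=[O:6])[CH:10]=[C:3]=[O:5]`. In it, O6-C4 rises to a double bond, C10-C4 drops to a single bond, and C3-C10 rises to a double bond. C4 is now a ketone carbon bearing the aromatic ring, and C3 is the central carbon of the ketene. C3-O5 is drawn double on both sides of the arrow. No bond of the aromatic ring or the ethoxy group is on the list of changes.

Geometries from B3LYP-D3(BJ)/def2-SVP; on them electronic energies in the gas phase, barriers from the reactant at its lowest located minimum. Between M06-2X/def2-TZVP and ωB97M-V/def2-TZVP this step's barrier moves by -1.4 kcal/mol: from 32.3 kcal/mol to 30.9 kcal/mol. Of its class 219 steps are computed alike: for them that move has a median of -1.0 kcal/mol, and eight of ten lie between -1.5 kcal/mol and -0.4 kcal/mol: this step lies inside that span. For a next step of this class computed alike: add the class's median to the barrier at M06-2X/def2-TZVP and allow for 0.6 kcal/mol: so near the sum came to the barrier at ωB97M-V/def2-TZVP in eight of ten or more of these steps. This step's own sum, 31.3 kcal/mol, misses its barrier at ωB97M-V/def2-TZVP by 0.4 kcal/mol: within the allowance.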